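Start at the reactant end of the path, before any bond has started to change. There are two molecules of one compound, dichloroketene, with no bond between them. Drawn with labels, the step is `O=[C:5]=[C:2](Cl)Cl.O=[C:7]=[C:9](Cl)Cl>>O=[C:5]1[C:2](Cl)(Cl)[C:7](=O)[C:9]1(Cl)Cl`. The step drawn here, read from left to right, is a [2+2] cycloaddition of two ketenes to a cyclobutane-1,3-dione.

Now the atoms, one molecule at a time. In the molecule labelled C5 and C2, C5 is the ketene carbon: it carries the oxygen and has a double bond to C2. C2 carries two chlorines. The second molecule is the same compound under other labels: C7 carries the oxygen, C9 carries two chlorines, and a double bond joins C7 and C9. There is no hydrogen in either molecule, and the chlorines and the oxygens are the only groups on these carbons.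

Which bonds have to change? Two bonds form, and each joins a carbon of one molecule to a carbon of the other. C2-C7 forms, linking the dichloro carbon of the one molecule to the carbonyl carbon of the other. C5-C9 forms, the same pairing the other way round, with C5 as the carbonyl carbon and C9 as the dichloro carbon. So each new bond has a carbon with two chlorines at one end and a carbon with an oxygen at the other. C2-C5 drops to a single bond, and C9-C7 drops to a single bond. Nothing is drawn as breaking: the atoms of each starting molecule stay linked to one another. The carbon-oxygen double bonds at C5 and C7 are drawn double on both sides, and all four carbon-chlorine bonds stay in place.

Reading around the product gives C5, C2, C7, C9 and back to C5, a four-membered ring made of carbon alone. Carbonyl carbons and dichloro carbons alternate around it. C5 and C7 have no bond to each other, with C2 between them on one side and C9 on the other.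

What remains to ask is how far the two new bonds have come at the saddle point, and where this step stands among others of its class.

At B3LYP-D3(BJ)/def2-SVP in the gas phase: electronic energies, counted from the complex of the two partners; a bond's progress is the share made of its change in Wiberg bond order between the path's two ends. 15.7 kcal/mol up to the saddle point, -32.1 kcal/mol from end to end of the path. The saddle point in numbers: C2-C7 1.92 Å (bond order 0.46) and C5-C9 2.97 Å (bond order 0.04). The 68 steps of its class, computed alike, have a median of 39% for how far the two forming bonds have come at the saddle point, and eight of ten lie between 29% and 47%; here it is 28% on the mean: this step lies at the lower edge of that span, within a point of its end. Of these steps the half with a reaction energy of -27.8 kcal/mol or under has its saddle points at a median of 33%, the other half at 43%: in this class the bonds have come less far at the saddle points of the more downhill steps; this step is of the more downhill half. Beside two other classes computed alike, from the most downhill on, each with its median reaction energy and the median of how far the bonds have come at its saddle points: 165 steps of the kind a Curtius rearrangement: -47.7 kcal/mol, 35%; this step's own class, 68 steps: -27.8 kcal/mol, 39%; 128 steps of the kind a loss of dihydrogen from a five-membered ring (a 1,4-elimination across the ring): +10.1 kcal/mol, 47%. Over the steps of this step's class the bond in C2-C7's place is the further along at the saddle point in 99 of every 100, the one in C5-C9's place in 1; in 0 the two are level or no call can be made; in this step C2-C7 is the further along. Eight of ten or more of the steps of this step's class keep within 10 points of its median; allow for as much on a next step of the class; less far the more downhill that next step is. At the more reliable ωB97M-V/def2-TZVP the median reaction energy for the Curtius rearrangement would be about -56 kcal/mol in place of -47.7 kcal/mol.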